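`O=c1o[cH:8][cH:3][cH:7][cH:4]1.c1ccc([CH:1]=[CH2:2])nc1`

What has to happen to the bonds in this step, and what is made from what?

The two bonds to be made, C4-C2 and C8-C1, are read off the drawn reaction: `O=c1o[cH:8][cH:3][cH:7][cH:4]1.c1ccc([CH:1]=[CH2:2])nc1>>O=C1O[C@H:8]2[CH:3]=[CH:7][C@@H:4]1[CH2:2][C@H:1]2c1ccccn1`. The step drawn here, read from left to right, is a Diels-Alder reaction of a 2-pyrone with an alkene.

Take the left side. The molecule `O=c1cccco1` is a six-membered ring of five carbon atoms and one oxygen atom, with a carbonyl group on the carbon next to that oxygen. In its labelled form, `O=c1o[cH:8][cH:3][cH:7][cH:4]1`, C4 is the ring carbon bonded to the carbonyl carbon, and C8 is the ring carbon bonded to the ring oxygen. C7 and C3 lie between them, in the order C4, C7, C3, C8. The partner `[CH2:2]=[CH:1]c1ccccn1` is a pyridine ring with a vinyl group on the carbon next to the ring nitrogen. C1 is the vinyl carbon attached to that ring, and C2 is the methylene end.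

Now the right side, `O=C1O[C@H:8]2[CH:3]=[CH:7][C@@H:4]1[CH2:2][C@H:1]2c1ccccn1`. The product is bicyclic: a six-membered ring of carbon atoms spanned by a two-atom bridge, the carbonyl carbon and the oxygen of the ester group. C4-C2 is a new bond from the ring carbon beside the carbonyl group to the methylene end. C8-C1 is a new bond from the carbon bearing the ring oxygen to the carbon bearing the pyridine ring. No pair of atoms bonded on the left comes apart on the right. C2-C1 drops to a single bond. C4-C7 and C3-C8 each drop to a single bond, and C7-C3 rises to a double bond. C4, C8 and C1 each carry one hydrogen and a drawn configuration, and C2 carries two hydrogens.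

Both levels are run on one set of geometries, from B3LYP-D3(BJ)/def2-SVP; a reaction energy is the difference between the separate, relaxed molecules of the two sides; all energies are electronic energies in the gas phase. The reaction energy of this step is -23.5 kcal/mol at B3LYP-D3(BJ)/def2-SVP, -17.5 kcal/mol at B3LYP-D3(BJ)/def2-TZVP: a shift of +6.0 kcal/mol. Over 317 counted steps of this class, the same change of level shifts the reaction energy by +7.0 kcal/mol in the median, by +6.2 kcal/mol to +8.4 kcal/mol in eight of ten; this step is among those counted and lies under that span. As to a further step of the class, its reaction energy at B3LYP-D3(BJ)/def2-SVP plus 7.0 kcal/mol stands for the one at B3LYP-D3(BJ)/def2-TZVP, with a margin of 1.4 kcal/mol, as far as that span reaches from the median; what the margin covers is the shift's spread among the counted steps, not the error of either level. This step by the rule: -23.5 kcal/mol plus 7.0 kcal/mol comes to -16.5 kcal/mol; at B3LYP-D3(BJ)/def2-TZVP the calculation gives -17.5 kcal/mol, 1.0 kcal/mol away, inside the margin; since the margin is the span's longer side, a step beyond the end nearer the median can still lie inside it. With the geometries unchanged, a better level, ωB97M-V/def2-TZVP, gives this step a reaction energy of -29.4 kcal/mol.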